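`C=CC[N:9]=[N+:8]=[N-:2].COCC[C:1]#[CH:6]>>C=CC[n:9]1[n:8][n:2][c:1](CCOC)[cH:6]1`

`C=CC[N:9]=[N+:8]=[N-:2].c1coc(C[C:1]#[CH:6])n1>>C=CC[n:9]1[n:8][n:2][c:1](Cc2ncco2)[cH:6]1`

Read from left to right, both reactions drawn here are of one class: each is a 1,3-dipolar cycloaddition of an azide to an alkyne.

The single change between the two structures is one group on the alkyne: the methoxymethyl member carries a methoxymethyl group at the place where the oxazol-2-yl member carries an oxazol-2-yl ring. In the methoxymethyl member, this group is a methylene bonded to an ether oxygen that bears a methyl group. In the oxazol-2-yl member, it is a five-membered ring holding one oxygen and one nitrogen, attached through the carbon between those two atoms. In both members the group stands on a methylene carbon, and that methylene is bonded to alkyne carbon C1. The group therefore sits one atom away from C1. The azide partner is allyl azide in both members: a chain N9, N8, N2, with the allyl group on N9 and N2 at the end. Each alkyne is terminal, with hydrogen on C6 and the substituted chain on C1. Two bonds form, N9-C6 and N2-C1, and the drawing marks none as breaking. C6-C1, a triple bond in the alkyne, is a ring bond in the product. Each product is a triazole, a five-membered ring of three nitrogens and two carbons, with the allyl group on N9, hydrogen on C6 and the substituted chain on C1.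

Every barrier below is an electronic energy at B3LYP-D3(BJ)/def2-SVP; the geometries come from the gas phase for both media; the two barriers have one kind of zero: the separated molecules; gaps of 1.0 kcal/mol or less are left uncalled.

In the gas phase, the methoxymethyl member has a barrier of 14.5 kcal/mol and the oxazol-2-yl member one of 12.0 kcal/mol: the oxazol-2-yl member has the lower one, by 2.5 kcal/mol.

In a conductor-like polarizable continuum model of acetonitrile one finds a barrier of 16.3 kcal/mol for the methoxymethyl member and of 14.2 kcal/mol for the oxazol-2-yl member; the oxazol-2-yl member's is the lower by 2.1 kcal/mol.

The barriers move by +1.8 kcal/mol for the methoxymethyl member and by +2.2 kcal/mol for the oxazol-2-yl member between the gas phase and the conductor-like model of acetonitrile; with its sign, as the oxazol-2-yl member's barrier less the methoxymethyl member's, the gap reads -2.5 kcal/mol and then -2.1 kcal/mol: a move of 0.4 kcal/mol.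

Across 420 counted pairs of 327 reactions in this class, a barrier's move has a median size of 2.0 kcal/mol, a gap's move one of 0.3 kcal/mol, and eight of ten gaps move by no more than 0.8 kcal/mol; counted over the 226 pairs whose gap is called in the gas phase: the same order in the conductor-like model of acetonitrile in 185, the other order in none, too close to call in 41; this pair is one of those counted.

Where a further pair of the class comes in, carry the gap over from the gas phase to the conductor-like model of acetonitrile unchanged and allow 0.8 kcal/mol, which covers eight cases of ten; a barrier by itself moves by 2.0 kcal/mol in the median, at least twice as far as a gap (0.3 kcal/mol); the 0.8 kcal/mol comes from the spread of the gaps' moves and holds nothing of the error of the continuum model.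

Here the gap moves by 0.4 kcal/mol and so lies within the 0.8 kcal/mol that eight of ten keep; and the order stands: the lower barrier is the oxazol-2-yl member's in the gas phase and in the conductor-like model of acetonitrile.

How often such an estimate holds was counted on some computed cases of the class; for further cases it may hold less often.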